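`C[c:8]1[n:7][n:1][n:5](-c2cccc(-c3ccccc3Cl)c2)[n:9]1`

Start with what sits where. The starting material is a five-membered ring of one carbon and four nitrogens. C8 carries a methyl group and stands between N7 and N9. N5 carries the biaryl group, a benzene ring with a chlorine-bearing second ring at its meta position, and stands between N1 and N9. N1 and N7 are bonded to each other and carry no group at all.

Drawn in full, the step is `C[c:8]1[n:7][n:1][n:5](-c2cccc(-c3ccccc3Cl)c2)[n:9]1>>C[C:8]#[N+:9][N-:5]c1cccc(-c2ccccc2Cl)c1.[N:7]#[N:1]`. As drawn, from left to right, this step is a loss of dinitrogen from a 2,5-disubstituted tetrazole to a nitrile imine.

Two bonds break, C8-N7 and N5-N1, and N7 and N1 leave as dinitrogen. C8, N9 and N5 stay joined as the chain of the other product.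

The forecaster reasoned that the cost would come from breaking up the stable ring and from making a high-energy dipole with separated charges. It expected the products to lie well above the reactant. The transition state should then be late, on the product side of the path, with both breaking bonds much stretched. The forecaster thought that dinitrogen would be an excellent leaving fragment, and it thought that the aryl group on N5 would lower the barrier only a little. It guessed a height for the barrier from these costs. The forecaster reasoned that N5-N1 would be weaker than C8-N7, and that C8-N7 would keep partial double-bond character for longer. N5-N1 should therefore lengthen earlier, with C8-N7 following in the same motion. The forecaster expected a single transition state in one continuous stage, with no intermediate.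

Throughout, barriers are counted from the minimum at the reactant end of the path; unless something else is named they are given in electronic energy, in the gas phase, at B3LYP-D3(BJ)/def2-SVP. For the bonds, the charges are IAO charges and the bond orders are of Wiberg's kind, in the IAO basis.

In the calculation, the two ring bonds to watch are C8-N7 and N5-N1, and at 3% of the stretch of the path in which the bonds change the electronic energy at B3LYP-D3(BJ)/def2-SVP in the gas phase is 12.5 kcal/mol above the minimum at the reactant end of the path, with C8-N7 at 1.37 Å (bond order 1.27), N5-N1 at 1.46 Å (1.13).

How high is the barrier? The calculation gives a 39.0 kcal/mol barrier in electronic energy above the minimum at the reactant end of the path at B3LYP-D3(BJ)/def2-SVP in the gas phase. Beside it stands a 46.6 kcal/mol barrier in electronic energy above the minimum at the reactant end of the path at ωB97M-V/def2-TZVP//B3LYP-D3(BJ)/def2-SVP in the gas phase. On the height, the blind forecast of 40.0 kcal/mol for the barrier in electronic energy above the minimum at the reactant end of the path at B3LYP-D3(BJ)/def2-SVP in the gas phase was 1.0 kcal/mol too high, which counts as a hit.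

Where does the transition state lie? The transition state lies at 59% of the stretch of the path in which the bonds change. The blind forecast that the transition state would be late holds: judged by how far the bond changes have come, the transition state is late.

Do the two ring bonds change together, or one after the other? N5-N1 reaches half of its change at 31% of the stretch of the path in which the bonds change, and C8-N7 reaches half of its change at 54% of that stretch. Concerning the sequence, the blind forecast that N5-N1 would change before C8-N7 along the path holds: along the path C8-N7 lags behind N5-N1. As for the overall course, the forecast that the path would run in one stage holds: the path has a single stage.

Then look again at C8-N7 and N5-N1: at 97% of the stretch of the path in which the bonds change the electronic energy at B3LYP-D3(BJ)/def2-SVP in the gas phase is 26.8 kcal/mol above the minimum at the reactant end of the path, with C8-N7 at 2.41 Å (bond order 0.07), N5-N1 at 2.48 Å (0.08).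

At 97% of that stretch the path is not yet at its end: the energy there lies 8.8 kcal/mol above the minimum at the product end of the path. The whole step has a reaction energy in electronic energy between the minima at the two ends of the path at B3LYP-D3(BJ)/def2-SVP in the gas phase that comes to 18.0 kcal/mol.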